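Let us begin with what you can read off the structures, in the reaction as drawn: `COC(=O)[C:7]1=[C:2](C#N)[C@H:5]2O[C@@H:9]1[CH:1]=[CH:8]2>>COC(=O)[C:7]#[C:2]C#N.o1[cH:5][cH:8][cH:1][cH:9]1`. Which groups sit on the reacting atoms? C7 carries a methyl ester group, attached through its carbonyl carbon. C2 carries a cyano group. C7 and C2 are joined by a double bond, so each end of that double bond bears one of the two groups. What about C5 and C9? Each carries one hydrogen, and each is bonded to the same oxygen, which links the two. C5 is also bonded to C2, and C9 to C7. Next to these atoms stand C8 and C1, each with one hydrogen. C8 is bonded to C5, C1 is bonded to C9, and a second double bond joins C1 and C8. Now count the rings in the reactant. C7, C2, C5, C8, C1 and C9 make a six-membered carbon ring. The oxygen links C5 and C9 across that ring, so it also stands in two five-membered rings: one with C5, C2, C7 and C9, the other with C5, C8, C1 and C9.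

As drawn, from left to right, this step is a retro-Diels-Alder loss of an alkyne from a 7-oxanorbornadiene to a furan.

What has to happen to the bonds? Two bonds break, and none forms between new partners. C5-C2 breaks. C9-C7 breaks. With both gone, C7 and C2 leave as one molecule, the alkyne `COC(=O)[C:7]#[C:2]C#N`, and the ester group stays on C7 while the cyano group stays on C2. C7-C2 rises to a triple bond. What is left behind? The furan `[cH:1]1[cH:8][cH:5]o[cH:9]1`, a five-membered ring of the oxygen, C5, C8, C1 and C9. Does the oxygen lose a bond? No: it is bonded to C5 and C9 on both sides of the arrow. Inside the new ring, C5-C8 rises to a double bond, and C1-C9 rises to a double bond. C8-C1 drops to a single bond. Each of the four ring carbons keeps its hydrogen. So you start with one molecule and finish with two, the alkyne and the furan.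

Energies are electronic, at B3LYP-D3(BJ)/def2-SVP in the gas phase, counted from the minimum at the reactant end of the path; how far a bond has come means the share made of its change in Wiberg bond order between the path's two ends. The step has a barrier of 30.8 kcal/mol and a reaction energy of +12.9 kcal/mol. The saddle point in numbers: C5-C2 2.57 Å (bond order 0.21) and C9-C7 1.89 Å (bond order 0.51). 62%: so far, on the mean, the two breaking bonds have come at the saddle point; over 224 steps of the class, computed alike, the median is 60%, and the middle eight tenths run from 59% to 63%: this step lies at the upper edge of that span, within a point of its end. Of these steps the half with a reaction energy of +11.2 kcal/mol or under has its saddle points at a median of 60%, the other half at 61%: within a point of each other: in this class the two halves do not part; this step is of the more uphill half. Three classes computed alike, in the order of their median reaction energies, each with that median and with the median of how far the bonds have come at its saddle points: a 1,3-dipolar cycloaddition of a carbonyl oxide to an alkene, 105 steps: -52.4 kcal/mol, 21%; a propargyl Claisen-type [3,3]-sigmatropic rearrangement to an allene, 206 steps: -23.6 kcal/mol, 39%; this step's class, 224 steps: +11.2 kcal/mol, 60%. In this step's class the bonds have come within 3 points of the class's median in eight of ten or more of the steps: so much to allow for on a next step of the class. On the same geometries the more reliable ωB97M-V/def2-TZVP gives this step a barrier of 39.9 kcal/mol and a reaction energy of +19.3 kcal/mol. At ωB97M-V/def2-TZVP the median reaction energy for this step's class would be about +14 kcal/mol in place of +11.2 kcal/mol.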